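Look at what sits on the reacting atoms in `C1C[C:5](=[CH2:3])[C:2]1=[CH2:8].C1CC([CH:7]=[O:6])C1>>C1CC([C@H:7]2[CH2:8][C:2]3=[C:5](CC3)[CH2:3][O:6]2)C1`. Take the left-hand molecule, `[CH2:8]=[C:2]1CC[C:5]1=[CH2:3]`: it is a four-membered ring with two methylene ends, C3 on C5 and C8 on C2, and C2 and C5 are neighbours in that ring. What stands next to them? The two remaining ring methylene groups. The second molecule, `[O:6]=[CH:7]C1CCC1`, has the carbonyl carbon C7 double-bonded to O6, with a hydrogen and a cyclobutyl group on C7.

What must change? C8-C7 forms and C3-O6 forms. C7-O6 drops to a single bond, C8-C2 and C5-C3 each drop to a single bond, and C2-C5 rises to a double bond. In `C1CC([C@H:7]2[CH2:8][C:2]3=[C:5](CC3)[CH2:3][O:6]2)C1` you find a new six-membered ring of O6, C3, C5, C2, C8 and C7, fused to the old four-membered ring at C2-C5, with the cyclobutyl group still on C7. As drawn, from left to right, this step is a hetero-Diels-Alder reaction of a diene with a heterodienophile.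

Where was the saddle point found? It and the minima on both sides were optimised at B3LYP-D3(BJ)/def2-SVP, and every other level you meet today is a single point on those geometries. At the saddle point the reacting atoms form a ring of six atoms, and the shape is endo, with the cyclobutyl group as the reference. Two questions stay open. What does each other level do to the barrier, and how high is the barrier at each one? Here the level is B3LYP-D3(BJ)/def2-SVP in the gas phase, energies are told in electronic energy and a barrier is measured from the separated molecules, save where something else is named.

Begin with the shifts. For the first single point, with B3LYP-D3(BJ)/def2-SVP as the reference, B3LYP/def2-SVP//B3LYP-D3(BJ)/def2-SVP gives a barrier, counted from the separated molecules, that is 8.9 kcal/mol higher, in electronic energy in the gas phase. Now take a different name: with B3LYP-D3(BJ)/def2-SVP as the reference, M06-2X/6-31G(d)//B3LYP-D3(BJ)/def2-SVP gives a barrier, counted from the separated molecules, that is 1.5 kcal/mol higher, in electronic energy in the gas phase. A third name comes next: with B3LYP-D3(BJ)/def2-SVP as the reference, PBE0-D3(BJ)/def2-SVP//B3LYP-D3(BJ)/def2-SVP gives a barrier, counted from the separated molecules, that is 2.6 kcal/mol lower, in electronic energy in the gas phase. The final single point keeps that name and changes the basis set: with B3LYP-D3(BJ)/def2-SVP as the reference, PBE0-D3(BJ)/def2-TZVP//B3LYP-D3(BJ)/def2-SVP moves the barrier, counted from the separated molecules, by no more than 0.2 kcal/mol, in electronic energy in the gas phase: the two values count as about the same.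

And the barriers themselves, in the same order? On the geometries optimised at B3LYP-D3(BJ)/def2-SVP, the saddle point's and those of the minima on both sides, the barrier in electronic energy above the separated molecules in the gas phase comes to 19.6 kcal/mol at B3LYP-D3(BJ)/def2-SVP, 28.5 kcal/mol at B3LYP/def2-SVP, 21.1 kcal/mol at M06-2X/6-31G(d), 17.0 kcal/mol at PBE0-D3(BJ)/def2-SVP and 19.8 kcal/mol at PBE0-D3(BJ)/def2-TZVP.

Now turn to the far end of the step, `C1CC([C@H]2CC3=C(CC3)CO2)C1` against the two starting molecules. Where the geometries were found, you have a reaction energy of -23.5 kcal/mol between the separate, relaxed molecules of the two sides, in electronic energy at B3LYP-D3(BJ)/def2-SVP in the gas phase. The first single point gives a reaction energy of -17.4 kcal/mol between the separate, relaxed molecules of the two sides, in electronic energy at B3LYP/def2-SVP//B3LYP-D3(BJ)/def2-SVP in the gas phase. Next on your list stands a reaction energy of -30.5 kcal/mol between the separate, relaxed molecules of the two sides, in electronic energy at M06-2X/6-31G(d)//B3LYP-D3(BJ)/def2-SVP in the gas phase. The third single point brings a reaction energy of -32.8 kcal/mol between the separate, relaxed molecules of the two sides, in electronic energy at PBE0-D3(BJ)/def2-SVP//B3LYP-D3(BJ)/def2-SVP in the gas phase. The fourth brings a reaction energy of -26.8 kcal/mol between the separate, relaxed molecules of the two sides, in electronic energy at PBE0-D3(BJ)/def2-TZVP//B3LYP-D3(BJ)/def2-SVP in the gas phase.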